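In `CCC(=O)c1cccc[c:2]1[O:5][C:6](SC)=[S:1]>>CCC(=O)c1cccc[c:2]1[S:1][C:6](SC)=[O:5]` we have to make C2-S1 and break C2-O5. Let us read the drawing slowly. On the left, O5 joins the ring carbon C2 to C6, and S1 is the doubly bonded atom on C6. On the right, S1 holds the bridging place and O5 is the doubly bonded atom. C6 keeps its methylthio group throughout, and the ketone side chain stays on the ring carbon next to C2. So O5-C6 rises to a double bond and C6-S1 drops to a single bond.

The step drawn here, read from left to right, is a 1,3 shift of an aryl group from oxygen to sulfur in O-aryl thiono compounds.

We locate the saddle point and the minima on both sides at B3LYP-D3(BJ)/def2-SVP, and every other level we use is a single point on those structures. What barrier does the geometry's own level give? What do the other levels give for this saddle point, and how far does each lie from that value?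

What follows is electronic energy at B3LYP-D3(BJ)/def2-SVP in the gas phase, with each barrier counted from the reactant at its lowest located minimum, wherever nothing else is named. The saddle point carries a 40.6 kcal/mol barrier above the reactant at its lowest located minimum, in electronic energy at B3LYP-D3(BJ)/def2-SVP in the gas phase. This is the value we hold the others against.

Taking the levels one name after another, the single points open with a 39.4 kcal/mol barrier above the reactant at its lowest located minimum, in electronic energy at B3LYP-D3(BJ)/6-31G(d)//B3LYP-D3(BJ)/def2-SVP in the gas phase. Next on the board stands a 40.9 kcal/mol barrier above the reactant at its lowest located minimum, in electronic energy at PBE0-D3(BJ)/def2-SVP//B3LYP-D3(BJ)/def2-SVP in the gas phase. The calculation then gives a 44.0 kcal/mol barrier above the reactant at its lowest located minimum, in electronic energy at ωB97X-D/def2-SVP//B3LYP-D3(BJ)/def2-SVP in the gas phase. The row closes with a 41.2 kcal/mol barrier above the reactant at its lowest located minimum, in electronic energy at ωB97X-D/6-311+G(d,p)//B3LYP-D3(BJ)/def2-SVP in the gas phase.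

Now the two ends of the path, reactant against product. We write down a -10.7 kcal/mol reaction energy between the reactant and the product, each at its lowest located minimum, in electronic energy at B3LYP-D3(BJ)/def2-SVP in the gas phase. In the order we used for the barriers, the single points begin with a -10.6 kcal/mol reaction energy between the reactant and the product, each at its lowest located minimum, in electronic energy at B3LYP-D3(BJ)/6-31G(d)//B3LYP-D3(BJ)/def2-SVP in the gas phase. Beside it we place a -10.8 kcal/mol reaction energy between the reactant and the product, each at its lowest located minimum, in electronic energy at PBE0-D3(BJ)/def2-SVP//B3LYP-D3(BJ)/def2-SVP in the gas phase. Then comes a -10.6 kcal/mol reaction energy between the reactant and the product, each at its lowest located minimum, in electronic energy at ωB97X-D/def2-SVP//B3LYP-D3(BJ)/def2-SVP in the gas phase. The final entry is a -12.7 kcal/mol reaction energy between the reactant and the product, each at its lowest located minimum, in electronic energy at ωB97X-D/6-311+G(d,p)//B3LYP-D3(BJ)/def2-SVP in the gas phase.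

Back to the barrier, where we set each level against the geometry's own, name by name. In electronic energy in the gas phase, the change from B3LYP-D3(BJ)/def2-SVP to B3LYP-D3(BJ)/6-31G(d)//B3LYP-D3(BJ)/def2-SVP lowers the barrier, counted from the reactant at its lowest located minimum, by 1.2 kcal/mol. Turning to the next name on the board, in electronic energy in the gas phase, the change from B3LYP-D3(BJ)/def2-SVP to PBE0-D3(BJ)/def2-SVP//B3LYP-D3(BJ)/def2-SVP moves the barrier, counted from the reactant at its lowest located minimum, by 0.3 kcal/mol: the two values count as about the same. With the third name, in electronic energy in the gas phase, the change from B3LYP-D3(BJ)/def2-SVP to ωB97X-D/def2-SVP//B3LYP-D3(BJ)/def2-SVP raises the barrier, counted from the reactant at its lowest located minimum, by 3.4 kcal/mol. And for the last name, in electronic energy in the gas phase, the change from B3LYP-D3(BJ)/def2-SVP to ωB97X-D/6-311+G(d,p)//B3LYP-D3(BJ)/def2-SVP moves the barrier, counted from the reactant at its lowest located minimum, by 0.6 kcal/mol: the two values count as about the same.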